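Seeing `C[Si](C)(C)[CH:8]=[N+:6]=[N-:1].C[C:2]#[C:3]C(F)F>>C[Si](C)(C)[C@H:8]1[N:6]=[N:1][C:3](C(F)F)=[C:2]1C`, the forecaster reasoned that the silyl-bearing carbon C8 would attack the methyl-bearing alkyne carbon C2. The step drawn here, read from left to right, is a 1,3-dipolar cycloaddition of a diazo compound to an alkyne. Partner A is `C[Si](C)(C)[CH:8]=[N+:6]=[N-:1]`, which bears N1, N6 and C8, and partner B is `C[C:2]#[C:3]C(F)F`, which bears C2 and C3.

What can be read off the drawing before anything is computed? C8 carries the trimethylsilyl group and one hydrogen. C2 carries a methyl group, and C3 carries the difluoromethyl group. C8-C2 and N1-C3 are the two bonds that form. In the product C8 is bonded to N6 and C2, and N1 is bonded to N6 and C3, so a ring closes.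

Everything past that point is expectation. The forecaster reasoned that the difluoromethyl group would polarise the alkyne and make C2 the electrophilic end. It expected the contact between C8 and C2 to be the shorter one at the saddle point, with N1-C3 lagging. The forecaster judged that the triple bond would have to bend on the way up. It thought that the internal alkyne would add further cost. The forecaster reasoned that the difluoromethyl group should help only moderately. It argued that a bound complex as the starting point would add to the apparent barrier. The forecaster reasoned that the step should release a great deal of energy; it concluded that the transition state should be early.

Each of those claims needs its own test. Is there a single saddle point linking the two ends? The computed structure has a single imaginary frequency of 433i cm-1, and along the path the bonds change in one stage.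

The next question is the distance between the reacting atoms. The optimised saddle point has C8-C2 measuring 2.25 Å at the transition state. The forecast of 2.20 Å for C8-C2 came out 0.05 Å too short, which counts as a hit. The second new contact comes with N1-C3 measuring 2.27 Å. The forecast of 2.55 Å for N1-C3 came out 0.28 Å too long. The finished ring holds C8-C2 measuring 1.47 Å at the product end of the path and N1-C3 measuring 1.39 Å.

A distance alone leaves open how much bond exists there, so a measure of bonding has to be defined. Here, charges are IAO charges and bond orders are Wiberg bond orders in the IAO basis, at B3LYP-D3(BJ)/def2-SVP. The new contacts appear as C8-C2 with a bond order of 0.33 at the transition state and N1-C3 with a bond order of 0.27. The bonds inside the partners stand at C8-N6 with a bond order of 1.34, C2-C3 with a bond order of 2.45 and N6-N1 with a bond order of 2.26. How far has each new bond travelled between its two ends? In the calculation, C8-C2 stands at 29% of its change in bond order, and N1-C3 stands at 22% of its change in bond order. The two forming bonds have made 26% of their change in bond order on average, with a synchronicity of 0.86 at the transition state. The blind forecast that the transition state would be early holds: the transition state is early.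

That leaves the energies, and a sceptic asks what they are counted from. Here, unless something else is named, barriers are counted from the complex of the two partners and given in electronic energy, in the gas phase, at ωB97M-V/def2-TZVP//B3LYP-D3(BJ)/def2-SVP. How much energy separates the two ends of the path? The calculation gives a reaction energy that comes to -54.7 kcal/mol between the minima at the two ends of the path, in electronic energy at ωB97M-V/def2-TZVP//B3LYP-D3(BJ)/def2-SVP in the gas phase.

Does a polar continuum alter the height of the saddle point? One test of that question reads like this: at B3LYP-D3(BJ)/def2-SVP, in electronic energy, the SMD (solvation model based on density) continuum model of acetonitrile in place of the gas phase moves the barrier, counted from the complex of the two partners, by 0.8 kcal/mol: the two values count as about the same.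

And how much does the height depend on the functional chosen? In the calculation, with the saddle point and the minima on both sides kept as optimised at B3LYP-D3(BJ)/def2-SVP, the barrier in electronic energy above the complex of the two partners in the gas phase comes to 20.2 kcal/mol at B3LYP-D3(BJ)/def2-SVP, 23.3 kcal/mol at M06-2X/def2-TZVP, 19.0 kcal/mol at PBE0-D3(BJ)/def2-SVP, 19.3 kcal/mol at PBE0-D3(BJ)/def2-TZVP and 21.7 kcal/mol at ωB97M-V/def2-TZVP. The blind forecast of 17.0 kcal/mol for the barrier in electronic energy above the complex of the two partners at ωB97M-V/def2-TZVP//B3LYP-D3(BJ)/def2-SVP in the gas phase came out 4.7 kcal/mol too low.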